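`C=CC(=C)N[C:9](C)=[N+:8]=[CH-:2]`

Notes to self on a ring closure, forecast against calculation. On seeing the structures, the forecaster thought of a dipole folding onto itself, with the carbanion-like end C2 expected to swing toward C9 as the angle at N8 bends.

The step as drawn is `C=CC(=C)N[C:9](C)=[N+:8]=[CH-:2]>>C=CC(=C)N[C:9]1(C)[CH:2]=[N:8]1`. The reactant `[CH-:2]=[N+:8]=[C:9](C)NC(=C)C=C` has a cumulated chain C9, N8, C2, with a formal positive charge on N8 and a formal negative charge on C2. C9 also carries a methyl group and an amino nitrogen, and that nitrogen is attached to a dienyl fragment. In the product `C=CC(=C)N[C:9]1(C)[CH:2]=[N:8]1` the new bond C9-C2 forms. That gives a three-membered ring. C9-N8 drops to a single bond.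

Now the reasoning behind the guesses. The forecaster reasoned that the amino nitrogen would donate into C9 and so stabilise the open form. It reasoned that closing the ring would destroy this delocalisation, since C9 would become tetrahedral. The forecaster concluded that the barrier should therefore lie above that of a bare dipole of this kind, but that it should stay within thermal reach. For the geometry, the forecaster pictured the C9-C2 separation at the saddle point as intermediate between the end-to-end distance expected for the bent open chain and the ring bond expected for the product. On the position of the saddle point, the forecaster argued that a stabilised product and a donor group resisting closure should balance, so that the transition state would be central.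

On to what the calculation holds, geometry before energies. As to the shape of the route, the path has a single stage. The saddle point is identified by a single imaginary frequency of 285i cm-1. The optimised structure there has C9-C2 at 2.02 Å at the transition state. For this distance, the forecast of 2.05 Å for C9-C2 was 0.03 Å too long, which counts as a hit. For reference, the closed ring shows C9-C2 at 1.44 Å at the product end of the path.

Before any electronic descriptors, a convention: by bond order is meant the Wiberg bond order in the IAO basis, by charge the IAO charge, at B3LYP-D3(BJ)/def2-SVP. The forming contact carries a bond order of 0.31 for C9-C2 at the transition state, and its neighbour in the ring carries a bond order of 1.20 for C9-N8. The charges on the two carbon ends are worth writing down as pairs. The open chain starts with C2 with a charge of -0.23 e at the reactant end of the path and C9 with a charge of 0.16 e. The saddle point has C2 with a charge of -0.27 e at the transition state and C9 with a charge of 0.32 e. Measured against the finished bond, C9-C2 has covered 12% of the way to its product bond order. The blind forecast that the transition state would be central does not hold: the transition state is early.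

Energies come after the geometry, and they need a convention too: energies are given in electronic energy at ωB97M-V/def2-TZVP//B3LYP-D3(BJ)/def2-SVP in the gas phase, unless something else is named, and a barrier is counted from the minimum at the reactant end of the path. Across the path as a whole, the calculation finds a reaction energy in electronic energy between the minima at the two ends of the path at ωB97M-V/def2-TZVP//B3LYP-D3(BJ)/def2-SVP in the gas phase that comes to -8.4 kcal/mol. Three values for the barrier are worth keeping in these notes. To begin with, there is a barrier in electronic energy above the minimum at the reactant end of the path at B3LYP-D3(BJ)/def2-SVP in the gas phase that comes to 30.9 kcal/mol. Next comes a barrier in electronic energy above the minimum at the reactant end of the path at M06-2X/def2-TZVP//B3LYP-D3(BJ)/def2-SVP in the gas phase that comes to 27.5 kcal/mol. The reference value for these notes is a barrier in electronic energy above the minimum at the reactant end of the path at ωB97M-V/def2-TZVP//B3LYP-D3(BJ)/def2-SVP in the gas phase that comes to 24.1 kcal/mol. Set against that number, the blind forecast of 14.0 kcal/mol for the barrier in electronic energy above the minimum at the reactant end of the path at ωB97M-V/def2-TZVP//B3LYP-D3(BJ)/def2-SVP in the gas phase was 10.1 kcal/mol too low.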